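Which groups sit on the reacting atoms of `C[CH:8]=[N+:6]=[N-:9].CC(C)[C:2]#[CH:1]>>CC(C)[C:2]1=[CH:1][N:9]=[N:6][C@H:8]1C`?

As drawn, from left to right, this step is a 1,3-dipolar cycloaddition of a diazo compound to an alkyne.

On the left, C8 of the diazo compound carries a methyl group and one hydrogen and is double-bonded to N6. N6 bears the positive formal charge and N9, at the end of the chain, the negative one. In the alkyne, C1 carries one hydrogen and C2 carries an isopropyl group.

What is new on the product side? C8-C2 forms and N9-C1 forms. The product, `CC(C)[C:2]1=[CH:1][N:9]=[N:6][C@H:8]1C`, is a five-membered ring of C2, C1, N9, N6 and C8 with no formal charges. Its C8 carries the methyl group and one hydrogen, with its configuration drawn.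

What is gone? C8-N6 drops to a single bond and C2-C1 drops to a double bond. Every link between two atoms remains on the product side.

The two levels differ in how the energy is computed, not in the structures: the geometries are those of B3LYP-D3(BJ)/def2-SVP; reaction energies are differences between the separate, relaxed molecules of the two sides; electronic energies in the gas phase are used throughout. From B3LYP/def2-SVP to B3LYP-D3(BJ)/def2-SVP this step's reaction energy goes from -49.0 kcal/mol to -56.0 kcal/mol: the reaction energy shifts by -7.0 kcal/mol. Over 479 counted steps of this class, the median shift is -7.3 kcal/mol and eight of ten fall between -9.5 kcal/mol and -5.5 kcal/mol; this step, one of those counted, lies inside that span. As to a further step of the class, take 7.3 kcal/mol off its reaction energy at B3LYP/def2-SVP to estimate the one at B3LYP-D3(BJ)/def2-SVP, allowing 2.2 kcal/mol (how far that span reaches from its median); that margin is on the change of level alone. This step by the rule: -49.0 kcal/mol less 7.3 kcal/mol comes to -56.3 kcal/mol; the calculation at B3LYP-D3(BJ)/def2-SVP has -56.0 kcal/mol; the difference, 0.3 kcal/mol, is inside the margin.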